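The forecaster saw structures and no numbers. It saw the bonds that change, the level and the medium, and nothing of what the calculation holds. The step it saw is this: `CC(=O)OC[C:6]1=[CH:4][C@H:8]([B:9](C)C)[CH:1]=[CH:2]1>>CC(=O)OC[C:6]1=[CH:2][C@@H:1]([B:9](C)C)[CH:8]=[CH:4]1`. The step drawn here, read from left to right, is a [1,5]-sigmatropic shift of a boryl group around a cyclopentadiene ring. The two sides of this step are mirror images of one molecule, which a drawing without stereo marks does not show: the step is degenerate.

What can a careful reader take from the drawing alone? The ring has five carbons: C6, C4, C8, C1 and C2. C6 carries a methylene that leads on to the ester group. C8 is the saturated ring carbon, and it bears the dimethylboryl group through B9. C8 has two ring neighbours, C4 and C1. As drawn, B9-C8 breaks and B9-C1 forms. In the same drawing C8-C4 and C2-C6 each rise to a double bond, and C1-C2 and C6-C4 each drop to a single bond. Three things have to be known next: how high the climb is, how long the two bonds to boron are at the saddle point, and where that saddle point stands between the two ends.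

What would one expect from the structures alone? The forecaster reasoned that the two sides were the same constitutional isomer. It expected the transition state to be central between the two minima. It pictured boron bridging C8 and C1 nearly symmetrically. The forecaster argued that the empty orbital on boron would overlap with the developing allylic pi system of the ring. It thought this three-centre arrangement would spare the path a high-energy carbanion-like or biradical-like state. The forecaster judged that the ester group on remote C6 would barely perturb the barrier. It concluded that the migration should be easy. The forecaster reasoned from the single bond of the reactant for the lengths. It expected B9-C1 and B9-C8 to be stretched past that single bond and equal within noise.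

How high, then, is the climb? An energy means nothing until its terms are stated: the level is ωB97X-D/def2-SVP//B3LYP-D3(BJ)/def2-SVP in the gas phase and the energies are given in enthalpy, unless something else is named; a barrier is counted from the reactant at its lowest located minimum. The calculation gives a 2.2 kcal/mol barrier in enthalpy above the reactant at its lowest located minimum at ωB97X-D/def2-SVP//B3LYP-D3(BJ)/def2-SVP in the gas phase. The blind forecast of 10.0 kcal/mol for the barrier in enthalpy above the reactant at its lowest located minimum at ωB97X-D/def2-SVP//B3LYP-D3(BJ)/def2-SVP in the gas phase came out 7.8 kcal/mol too high.

Where does boron stand at that point? A stretched length means little without its starting value, so the breaking bond needs both. The optimised reactant has B9-C8 at 1.62 Å at the reactant end of the path. Next comes B9-C8 at 1.80 Å at the transition state. The forecast of 1.98 Å for B9-C8 came out 0.18 Å too long. The forming bond raises the same question from the other end of the path. The optimised product has B9-C1 at 1.62 Å at the product end of the path. Stepping back along the path brings B9-C1 at 1.78 Å at the transition state. The forecast of 1.98 Å for B9-C1 came out 0.20 Å too long.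

Lengths leave open what the electrons do, so what can be said of charge and bond order? The charges are IAO charges and the bond orders are of Wiberg's kind, in the IAO basis, at B3LYP-D3(BJ)/def2-SVP. Does the migrating boron change its charge along the way, and do the two carbons it moves between? The path opens with B9 with a charge of 0.34 e at the reactant end of the path, C8 with a charge of -0.23 e and C1 with a charge of -0.14 e. The same three atoms then appear as B9 with a charge of 0.29 e at the transition state, C8 with a charge of -0.19 e and C1 with a charge of -0.19 e.

And the ring itself, what does it show at the saddle point? The structure has a C8-C4 bond order of 1.30 and a C2-C6 bond order of 1.41. Beside them stand a C1-C2 bond order of 1.29 and a C6-C4 bond order of 1.41. What of the two bonds to boron? The same structure has a B9-C1 bond order of 0.53 and a B9-C8 bond order of 0.52. How far has each come between its two ends? B9-C1 has made 55% of its change in bond order, and B9-C8 has made 47% of its change in bond order. The two forming and breaking bonds have made 51% of their change in bond order on average. Where, then, does the saddle point stand? The blind forecast that the transition state would be central holds: the saddle point is central.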